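`C[Si](C)(C)/[CH:4]=[CH:3]/[CH:2]=[CH2:7].N#C[C:1]#[CH:9]>>C[Si](C)(C)[C@H:4]1[CH:3]=[CH:2][CH2:7][C:1](C#N)=[CH:9]1`

`O=[N+]([O-])/[CH:4]=[CH:3]/[CH:2]=[CH2:7].N#C[C:1]#[CH:9]>>N#C[C:1]1=[CH:9][C@H:4]([N+](=O)[O-])[CH:3]=[CH:2][CH2:7]1`

Each of the two reactions drawn here, read from left to right, is a Diels-Alder reaction with an alkyne as the dienophile.

What stays the same in both reactions is the alkyne, with its triple bond C1-C9, a cyano group on C1 and a hydrogen on C9. The four-carbon diene backbone is also shared: C7, C2, C3 and C4 in a chain, with double bonds at C7-C2 and C3-C4 and a single bond at C2-C3. C7 is a plain methylene end. The one change sits on C4. In the trimethylsilyl member, C4 carries a trimethylsilyl group, bonded through silicon; in the nitro member, it carries a nitro group, bonded through nitrogen.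

The bond changes are the same for both members. Two bonds form: C7-C1 and C4-C9. No bond breaks outright. C7-C2 and C3-C4 drop to single bonds, C2-C3 rises to a double bond, and C1-C9 drops to a double bond. The changed group therefore stands directly on an atom that takes a new bond.

Each product is a six-membered ring running C4, C3, C2, C7, C1, C9, with its double bonds at C2-C3 and C1-C9. The cyano group remains on C1, C7 is now a ring methylene, and C4 is a ring carbon holding one hydrogen and the changed group.

At 1.0 kcal/mol or less a gap counts as too close to call; all barriers here are electronic energies in the gas phase; the zero of both barriers is the separated molecules; the energies at both levels rest on the geometries optimised at B3LYP-D3(BJ)/def2-SVP.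

The trimethylsilyl member's barrier stands at 22.9 kcal/mol and the nitro member's at 22.8 kcal/mol at B3LYP/def2-SVP: 0.1 kcal/mol apart, and so too close to call.

At B3LYP-D3(BJ)/def2-SVP, the trimethylsilyl member has a barrier of 13.6 kcal/mol and the nitro member one of 15.0 kcal/mol; the trimethylsilyl member's is the lower by 1.4 kcal/mol.

Between B3LYP/def2-SVP and B3LYP-D3(BJ)/def2-SVP the two barriers move by -9.3 kcal/mol (the trimethylsilyl member) and -7.8 kcal/mol (the nitro member); with its sign, as the nitro member's barrier less the trimethylsilyl member's, the gap reads -0.1 kcal/mol and then +1.4 kcal/mol: a move of 1.5 kcal/mol.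

Among 215 counted pairs that 239 reactions of the class form, 8.9 kcal/mol is the median size of a barrier's move and 0.4 kcal/mol that of a gap's; eight of ten gaps move by 1.2 kcal/mol or less; taken over the 133 pairs whose gap is called at B3LYP/def2-SVP: the same order at B3LYP-D3(BJ)/def2-SVP in 114, the other order in none, too close to call in 19; this pair is one of those counted.

For a further pair of this class, carry the gap over from B3LYP/def2-SVP to B3LYP-D3(BJ)/def2-SVP unchanged and allow 1.2 kcal/mol, which covers eight cases of ten; a single barrier is another matter: its median move, 8.9 kcal/mol, is at least twice the gap's, 0.4 kcal/mol; what is counted is what the change of level does to a pair's gap, not the error of either level.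

The gap of this pair moves by 1.5 kcal/mol, which lies beyond the 1.2 kcal/mol that covers eight cases of ten; and an order that cannot be called at B3LYP/def2-SVP is called at B3LYP-D3(BJ)/def2-SVP: the lower barrier is the trimethylsilyl member's.

How often such an estimate holds was counted on some computed cases of the class; for further cases it may hold less often.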